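`C[N-:8][N+:1]#[C:7]C(F)(F)F.FC(F)[C:4]#[CH:6]`

What does an ethyl group in place of the trifluoromethyl group on C7 do to the barrier and to the transition state of this ring-forming reaction?

Both reactions share the alkyne `[CH:6]#[C:4]C(F)F`, with its difluoromethyl group on C4 and its hydrogen on C6, and both share the methyl group on N8 of the other reactant. In both, the new bonds C7-C4 and N8-C6 close a ring of five atoms. For the trifluoromethyl member the reaction is `C[N-:8][N+:1]#[C:7]C(F)(F)F.FC(F)[C:4]#[CH:6]>>C[n:8]1[n:1][c:7](C(F)(F)F)[c:4](C(F)F)[cH:6]1`. The ethyl member has `CCC#[N+][N-]C` in place of `C[N-][N+]#CC(F)(F)F`.

The one change sits directly on C7, an atom that gains a bond. C7 is joined to N1, and N1 to N8, the other atom of this reactant that gains a bond. How high is the barrier in each member, which of the two new bonds responds at the transition state, and where does each reaction end?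

Throughout, energies are given in electronic energy at ωB97M-V/def2-TZVP//B3LYP-D3(BJ)/def2-SVP in the gas phase and a barrier is counted from the separated molecules, unless something else is named. In the calculation, from the trifluoromethyl member to the ethyl member the barrier in electronic energy above the separated molecules at ωB97M-V/def2-TZVP//B3LYP-D3(BJ)/def2-SVP in the gas phase goes down by 3.4 kcal/mol, from 5.7 kcal/mol to 2.3 kcal/mol.

Now the transition states, one bond at a time. The group stands on C7. The bond to ask about next is C7-C4. C7-C4 at the transition state of the ethyl member, 2.44 Å, is longer than that bond at the transition state of the trifluoromethyl member, 2.37 Å. The other new bond runs from N8 to C6, and in the optimised structures N8-C6 at the transition state of the ethyl member, 2.36 Å, is shorter than that bond at the transition state of the trifluoromethyl member, 2.42 Å.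

Bond progress comes next, and the bond orders are of Wiberg's kind, in the IAO basis, at B3LYP-D3(BJ)/def2-SVP. At the transition state of the trifluoromethyl member, C7-C4 and N8-C6 are about equally far along, and N8-C6 and C7-C4 are about equally far along at the transition state of the ethyl member. Across the pair, the two members are about the same in the mean share of their change in bond order that the two forming bonds have made and the synchronicity, all at the transition state. As for the position along the path, the transition state is early in both members.

The step ends in `Cn1cc(C(F)F)c(C(F)(F)F)n1` for the trifluoromethyl member and in `CCc1nn(C)cc1C(F)F` for the ethyl member. At that end of the path, the reaction energy in electronic energy between the separate, relaxed molecules of the two sides at ωB97M-V/def2-TZVP//B3LYP-D3(BJ)/def2-SVP in the gas phase for the trifluoromethyl member, -122.5 kcal/mol, is lower than that for the ethyl member, -119.4 kcal/mol.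

And which distance at the transition state goes with the barrier in this pair?

In this pair the lower barrier in electronic energy above the separated molecules at ωB97M-V/def2-TZVP//B3LYP-D3(BJ)/def2-SVP in the gas phase goes with the shorter N8-C6 distance at the transition state.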